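`C[CH2:2][CH2:4][CH:5](N)[N:1](N)N`

The forecaster's first thought was that four atoms, N1, C5, C4 and C2, would have to close into a small ring of reacting atoms. The forecaster reasoned that such an arrangement on saturated atoms should cost a great deal of energy. I write down the structures before I go further. The reactant is `C[CH2:2][CH2:4][CH:5](N)[N:1](N)N`. The products are `N[CH:5]=[CH2:4]` and `C[CH2:2][N:1](N)N`. I read the changes off the drawing. C2-N1 forms. C4-C2 breaks. C5-N1 breaks. Between C5 and C4 the reactant has a single bond and the product a double bond.

Now the rest of the forecast, in short. The forecaster thought that the amino group on C5 could lend its lone pair as N1 leaves. It reasoned that the two amino groups on N1 should weaken the bond from N1 to C5. The forecaster expected this help to take something off the barrier. It reasoned that N1 would have to approach C2 from the side on which C4 leaves, and it expected that poor geometry to keep the barrier large. For the lengths, the forecaster expected C5-N1 to be strongly stretched at the saddle point. The forecaster pictured the ethyl carbon C2 sitting between C4 and N1, so the new contact C2-N1 should be long as well. The forecaster judged that a stretched breaking bond, a flattened enamine fragment and an energy cost overall should make the transition state late.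

The saddle point and the energies are the RGD1 data set's: electronic energies at B3LYP-D3/TZVP in the gas phase, each side as the set optimised it, each molecule on its own. The set assigned the saddle point to this reaction with a trained classifier and reports no path followed from it at a DFT level. Bond orders (Wiberg, IAO basis) and IAO charges are ours, at B3LYP-D3(BJ)/def2-SVP on the set's geometries.

I begin with the geometry of the four-membered ring. For the new bond, the optimised saddle point has C2-N1 at 2.09 Å at the transition state. On that distance, the forecast of 2.25 Å for C2-N1 is 0.16 Å longer than the calculated value. I commit to that and turn to the nitrogen's old bond. The same structure shows C5-N1 at 1.56 Å. The forecast of 2.45 Å for C5-N1 is 0.89 Å longer than the calculated value. The third distance is the carbon-carbon bond that breaks, and I find C4-C2 at 2.51 Å.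

Next I ask what the bond orders say about the same three bonds. In the calculation, the bond order of C5-N1 at the transition state, 0.81, is larger than that of C4-C2, 0.42. The bond to the ethyl carbon comes with a bond order of 0.41 for C2-N1 at the transition state. The bond inside the enamine fragment has a bond order of 1.12 for C5-C4.

How far has each bond come? As shares of the change: C4-C2 has made 58% of its change in bond order, and C2-N1 has made 41% of its change in bond order. For the remaining one, C5-N1 has made 15% of its change in bond order. As a mean, the three forming and breaking bonds have made 38% of their change in bond order on average. That brings me to the position of the saddle point: the blind forecast that the transition state would be late does not hold: the transition state is early.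

Now the energies. For the two sides I note a reaction energy of 20.7 kcal/mol. The way back has a reverse barrier above the separate products that comes to 75.9 kcal/mol. The forward climb is a barrier above the reactant that comes to 96.6 kcal/mol. On this height, the blind forecast of 85.0 kcal/mol for the barrier lies 11.6 kcal/mol under the calculated value.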